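`COC(=O)[C:9](C)=[N+:4]=[N-:1].N#CC[N:3]=[CH2:6]`

I begin with what stays put. Both reactions use the same diazo ester, `COC(=O)[C:9](C)=[N+:4]=[N-:1]`, with an ester group and a methyl group on C9. Both partners carry a bare methylene end, C6, double-bonded to N3. Here is the step, drawn for the cyanomethyl member: `COC(=O)[C:9](C)=[N+:4]=[N-:1].N#CC[N:3]=[CH2:6]>>COC(=O)[C@:9]1(C)[N:4]=[N:1][N:3](CC#N)[CH2:6]1`. N4 stands between C9 and N1. C9-C6 forms and N1-N3 forms. C6-N3 drops to a single bond, and C9-N4 drops to a single bond as well. The product is a ring of five atoms.

One thing changes: the group on N3. It is cyanomethyl in `[CH2:6]=[N:3]CC#N` and trifluoromethyl in `[CH2:6]=[N:3]C(F)(F)F`. I am clear on the position. The group sits directly on a reacting atom, as N3 gains a new bond to N1. What does this change do to the barrier? What happens at N3 in the transition state, and what happens at the carbon end? I will take these one at a time.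

I start with the energies, and here the level is ωB97M-V/def2-TZVP//B3LYP-D3(BJ)/def2-SVP in the gas phase, energies are told in electronic energy and a barrier is measured from the separated molecules, save where something else is named. For the barrier, going from the trifluoromethyl member to the cyanomethyl member raises the barrier in electronic energy above the separated molecules at ωB97M-V/def2-TZVP//B3LYP-D3(BJ)/def2-SVP in the gas phase by 4.1 kcal/mol, from 11.7 kcal/mol to 15.8 kcal/mol.

Now the transition states. I go to N3, where the group sits. How long is N1-N3 in each member? N1-N3 at the transition state of the cyanomethyl member, 2.14 Å, is shorter than that bond at the transition state of the trifluoromethyl member, 2.29 Å. Next comes the other new bond. C9-C6 at the transition state of the cyanomethyl member, 2.04 Å, is longer than that bond at the transition state of the trifluoromethyl member, 1.98 Å.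

Lengths are settled, so I turn to bond orders, and bond orders are Wiberg bond orders in the IAO basis, at B3LYP-D3(BJ)/def2-SVP. Which of the two new bonds has come further in each member? At the transition state of the trifluoromethyl member, N1-N3 is less advanced than C9-C6, and at the transition state of the cyanomethyl member, N1-N3 is less advanced than C9-C6. What about the mean over the two bonds? The mean share of their change in bond order that the two forming bonds have made at the transition state of the trifluoromethyl member, 36%, and that at the transition state of the cyanomethyl member, 39%, are about the same. How evenly do they change? The synchronicity at the transition state of the trifluoromethyl member, 0.62, is smaller than that at the transition state of the cyanomethyl member, 0.76. Where on the path do these saddle points stand? The transition state is early in both members.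

Then the far end of the step. Where does each reaction finish? The reaction energy in electronic energy between the separate, relaxed molecules of the two sides at ωB97M-V/def2-TZVP//B3LYP-D3(BJ)/def2-SVP in the gas phase for the cyanomethyl member, -24.4 kcal/mol, is lower than that for the trifluoromethyl member, -23.2 kcal/mol.

One question remains. Does the N1-N3 distance at the transition state go along with the barrier in this pair?

In this pair the lower barrier in electronic energy above the separated molecules at ωB97M-V/def2-TZVP//B3LYP-D3(BJ)/def2-SVP in the gas phase goes with the longer N1-N3 distance at the transition state.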